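Drawn out, the reaction is `FC(F)(F)c1cccc(/[CH:4]=[CH:9]/[O:1][CH2:3][CH:2]=[CH2:8])c1>>FC(F)(F)c1cccc([C@H:4]([CH2:8][CH:2]=[CH2:3])[CH:9]=[O:1])c1`: on C4 sits a benzene ring that carries a trifluoromethyl group, C4 is doubly bonded to C9, C9 bears the ether oxygen O1, and O1 is joined to the allyl chain of C3, C2 and C8. As drawn, from left to right, this step is a Claisen-type [3,3]-sigmatropic rearrangement of an allyl vinyl or allyl aryl ether, sulfide or amine. C4-C8 forms and O1-C3 breaks in the same step. C9-O1 rises to a double bond, C3-C2 rises to a double bond, C4-C9 drops to a single bond and C2-C8 drops to a single bond. At the saddle point the reacting atoms form a ring of six atoms, lying roughly as in the chair form of cyclohexane.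

The forecaster reasoned that the step would trade a carbon-carbon pi bond and a carbon-oxygen single bond for a carbon-oxygen pi bond and a carbon-carbon single bond. It expected the strong carbonyl pi bond to make this exchange clearly exothermic. The forecaster thought that conjugation of the reactant's double bond with the aryl ring would be lost in the product, and that this should trim the exothermicity somewhat. The remote trifluoromethyl group was thought to have only a minor effect on either quantity. The forecaster reasoned that the aryl group on C4 would stabilise partial radical or cationic character developing there and so lower the barrier a little. It expected the lost conjugation to offset part of this.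

How high is the barrier, then, and in which kind of energy? What follows is electronic energy at ωB97M-V/def2-TZVP on geometries from B3LYP-D3(BJ)/def2-SVP in the gas phase wherever nothing else is named, with each barrier counted from the reactant at its lowest located minimum. The calculation arrives at a barrier of 31.6 kcal/mol in electronic energy above the reactant at its lowest located minimum at ωB97M-V/def2-TZVP//B3LYP-D3(BJ)/def2-SVP in the gas phase. On the height of the climb: the blind forecast of 30.5 kcal/mol for the barrier in electronic energy above the reactant at its lowest located minimum at ωB97M-V/def2-TZVP//B3LYP-D3(BJ)/def2-SVP in the gas phase lies 1.1 kcal/mol under the calculated value and counts as a hit.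

Beside it stands a barrier of 30.1 kcal/mol in electronic energy with zero-point energy above the reactant at its lowest located minimum at ωB97M-V/def2-TZVP//B3LYP-D3(BJ)/def2-SVP in the gas phase. The series goes on to a barrier of 29.6 kcal/mol in enthalpy above the reactant at its lowest located minimum at ωB97M-V/def2-TZVP//B3LYP-D3(BJ)/def2-SVP in the gas phase. Free energy enters with a barrier of 31.5 kcal/mol in free energy (harmonic, 1 atm) above the reactant at its lowest located minimum at ωB97M-V/def2-TZVP//B3LYP-D3(BJ)/def2-SVP in the gas phase. Its counterpart at the other standard state is a barrier of 31.5 kcal/mol in free energy (harmonic, 1 M) above the reactant at its lowest located minimum at ωB97M-V/def2-TZVP//B3LYP-D3(BJ)/def2-SVP in the gas phase.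

The treatment of low modes after Grimme places each vibration's entropy between that of a harmonic oscillator and that of a free rotor, closer to the rotor the softer the vibration, while zero-point energy and enthalpy stay harmonic. That treatment yields a barrier of 31.0 kcal/mol in free energy (low modes after Grimme, 1 atm) above the reactant at its lowest located minimum at ωB97M-V/def2-TZVP//B3LYP-D3(BJ)/def2-SVP in the gas phase. Changing the standard state once again brings a barrier of 31.0 kcal/mol in free energy (low modes after Grimme, 1 M) above the reactant at its lowest located minimum at ωB97M-V/def2-TZVP//B3LYP-D3(BJ)/def2-SVP in the gas phase.

What remains is where the step leads. The path closes with a reaction energy in electronic energy between the minima at the two ends of the path at B3LYP-D3(BJ)/def2-SVP in the gas phase that comes to -12.3 kcal/mol. The step shows a reaction energy in electronic energy between the minima at the two ends of the path at ωB97M-V/def2-TZVP//B3LYP-D3(BJ)/def2-SVP in the gas phase that comes to -15.2 kcal/mol. The calculation reaches a reaction energy in electronic energy between the separate, relaxed molecules of the two sides at ωB97M-V/def2-TZVP//B3LYP-D3(BJ)/def2-SVP in the gas phase that comes to -15.8 kcal/mol. The blind forecast of -15.0 kcal/mol for the reaction energy in electronic energy between the separate, relaxed molecules of the two sides at ωB97M-V/def2-TZVP//B3LYP-D3(BJ)/def2-SVP in the gas phase lies 0.8 kcal/mol over the calculated value and counts as a hit.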